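What could the forecaster see? It saw the structures, the bonds that change, the level and the medium. It saw no number of the calculation. I start from the same place, with the drawing: `CC(=O)c1ccc([CH2:4][CH2:7][O:9][C:3](C)=[O:6])cc1>>C[C:3]([OH:6])=[O:9].CC(=O)c1ccc([CH:4]=[CH2:7])cc1`

The step drawn here, read from left to right, is an ester pyrolysis (syn elimination of an acid from a carboxylic or carbonic ester).

I read the atoms one at a time. C4 is the benzylic carbon. It bears H4, C7 and the ring, and the ring carries an acetyl group para to C4. C7 is a methylene carbon joined to O9. O9 is joined to C3, and C3 carries a methyl group and the double-bonded O6. Now the changes as drawn. H4-O6 forms. H4-C4 breaks. C7-O9 breaks. C4-C7 gains double-bond character. O9-C3 rises to a double bond, and C3-O6 drops to a single bond. I walk the loop: H4, C4, C7, O9, C3, O6. So the reacting atoms form a ring of six atoms.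

Now the forecaster's reasoning. The forecaster reasoned that these atoms would shift in concert through that ring. It thought the height of the barrier would be governed by the simultaneous stretching of the carbon-hydrogen and carbon-oxygen bonds. It expected the benzylic site and the conjugation of the new alkene with the ring to bring the barrier down from that of a simple alkyl acetate. The para acetyl group should have a small net effect. The forecaster concluded on a single figure for the barrier. It expected C7-O9 to lengthen readily because that bond should be the most polar. It expected H4-C4 to stretch moderately. The forecaster pictured a central transition state with partial bonds around the cycle.

I turn to the calculation, and to energy. Unless something else is named, an energy here is an electronic energy at ωB97M-V/def2-TZVP on geometries from B3LYP-D3(BJ)/def2-SVP in the gas phase and a barrier is counted from the minimum at the reactant end of the path. The drawn step comes with a reaction energy that comes to 8.8 kcal/mol in electronic energy between the minima at the two ends of the path at ωB97M-V/def2-TZVP//B3LYP-D3(BJ)/def2-SVP in the gas phase. How high is the pass? On the geometries optimised at B3LYP-D3(BJ)/def2-SVP, the saddle point's and those of the minima on both sides, the barrier in electronic energy above the minimum at the reactant end of the path in the gas phase comes to 42.9 kcal/mol at B3LYP-D3(BJ)/def2-SVP, 46.6 kcal/mol at B3LYP/6-31G(d), 43.3 kcal/mol at PBE0-D3(BJ)/def2-TZVP, 47.2 kcal/mol at ωB97X-D/6-311+G(d,p) and 47.0 kcal/mol at ωB97M-V/def2-TZVP. The blind forecast of 46.0 kcal/mol for the barrier in electronic energy above the minimum at the reactant end of the path at ωB97M-V/def2-TZVP//B3LYP-D3(BJ)/def2-SVP in the gas phase was 1.0 kcal/mol too low, which counts as a hit.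

Does the medium move that height? Going from the gas phase to the SMD (solvation model based on density) continuum model of acetonitrile at B3LYP-D3(BJ)/def2-SVP, in electronic energy, moves the barrier, counted from the reactant at its lowest located minimum, by 0.1 kcal/mol: the two values count as about the same. Going from the gas phase to the SMD (solvation model based on density) continuum model of toluene at B3LYP-D3(BJ)/def2-SVP, in electronic energy, moves the barrier, counted from the reactant at its lowest located minimum, by 0.1 kcal/mol: the two values count as about the same.

On to geometry, with the bond to hydrogen that breaks. The optimised structures have H4-C4 at 1.10 Å at the reactant end of the path and H4-C4 at 1.41 Å at the transition state. The forecast of 1.36 Å for H4-C4 was 0.05 Å too short, which counts as a hit.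

Now the bond to oxygen that breaks. The computed structures carry C7-O9 at 1.44 Å at the reactant end of the path and C7-O9 at 1.84 Å at the transition state. The forecast of 2.02 Å for C7-O9 was 0.18 Å too long.

The bond that forms remains. The calculation places H4-O6 at 1.22 Å and H4-O6 at 0.98 Å at the product end of the path. The reacting ring carries an angle H4-C4-C7-O9 of 19° at the transition state.

What moves in the crossing itself? The saddle point has a single imaginary frequency of 1583i cm-1. H4-C4 makes up 52% of the stretching of the three forming and breaking bonds in the imaginary mode, and H4-O6 makes up 48% of the stretching of the three forming and breaking bonds in the imaginary mode. C7-O9 makes up 1% of the stretching of the three forming and breaking bonds in the imaginary mode.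

I need one more yardstick. By bond order is meant the Wiberg bond order in the IAO basis, by charge the IAO charge, at B3LYP-D3(BJ)/def2-SVP. The saddle point shows a bond order of 0.38 for H4-C4 at the transition state, a bond order of 0.49 for C7-O9 and a bond order of 0.44 for H4-O6.

How far has each bond come? H4-O6 stands at 55% of its change in bond order, H4-C4 stands at 60% of its change in bond order, and C7-O9 stands at 47% of its change in bond order. On average the three forming and breaking bonds stand at 54% of their change in bond order, with a synchronicity of 0.94 at the transition state. Along the path the bonds change in one stage. The blind forecast that the transition state would be central holds: the saddle point is central.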